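The question is which bonds are new on the product side of the step `[CH2:8]=[O+:2][O-:9].O=C(C1CC1)[CH:6]=[CH2:3]>>O=C(C1CC1)[C@@H:6]1[O:9][O:2][CH2:8][CH2:3]1`, and where that step stands among the steps of its class. The carbonyl group of the ketone `[CH2:3]=[CH:6]C(=O)C1CC1` sits directly on C6, and the carbon of that group also carries a three-membered carbon ring; C6 holds one hydrogen, and its double-bond partner C3 is a methylene end. In the carbonyl oxide `[CH2:8]=[O+:2][O-:9]`, C8 is a methylene end, double-bonded to O2, which carries the positive formal charge, and the terminal oxygen O9 carries the negative one. As drawn, from left to right, this step is a 1,3-dipolar cycloaddition of a carbonyl oxide to an alkene.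

Two bonds form: C8-C3 joins the methylene end of the oxide to the methylene end of the ketone, and O9-C6 joins the terminal oxygen to the carbon that bears the carbonyl group. C8-O2 drops to a single bond, and C3-C6 drops to a single bond. The product `O=C(C1CC1)[C@H:6]1[CH2:3][CH2:8][O:2][O:9]1` is a neutral five-membered ring of two neighbouring oxygens and three carbons. In it, C6 is bonded to O9, C3, the carbonyl carbon and one hydrogen, and it is a stereocentre, drawn with one configuration. C3 and C8 are both ring methylene groups.

The comparison is of electronic energies in the gas phase; by reaction energy is meant the difference between the separate, relaxed molecules of the two sides; the two levels differ in how the energy is computed, not in the structures: the geometries are those of B3LYP-D3(BJ)/def2-SVP. At B3LYP-D3(BJ)/def2-SVP this step's reaction energy is -68.0 kcal/mol; at ωB97M-V/def2-TZVP it is -71.6 kcal/mol; that is a shift of -3.6 kcal/mol. In this class, with 241 steps counted, the same change of level shifts the reaction energy by -4.2 kcal/mol in the median, by -5.1 kcal/mol to -3.0 kcal/mol in eight of ten; this step is among those counted and lies inside that span. For a further step of this class, the class's rule gives that step's reaction energy at ωB97M-V/def2-TZVP as the one at B3LYP-D3(BJ)/def2-SVP less 4.2 kcal/mol, with a margin of 1.2 kcal/mol, that span's farthest reach from its median; such a margin covers the move from one level to the other and says nothing of the error left at the second. Applied to this step, the rule turns -68.0 kcal/mol into -72.2 kcal/mol (less 4.2 kcal/mol); the calculation at ωB97M-V/def2-TZVP has -71.6 kcal/mol; the two values lie 0.6 kcal/mol apart, inside the margin.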